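`C[N-:4][N+:2]#[C:5]C(F)(F)F.CN(C)C(=O)[C:8]#[CH:7]`

Two bonds have to be made: C5-C7 forms and N4-C8 forms. No bond between the reacting atoms is broken outright as drawn. The partners are `C[N-:4][N+:2]#[C:5]C(F)(F)F` and `CN(C)C(=O)[C:8]#[CH:7]`, and the product is `CN(C)C(=O)[c:8]1[n:4](C)[n:2][c:5](C(F)(F)F)[cH:7]1`.

What do the drawn structures say about the ends that meet? In the three-atom unit, C5 carries the trifluoromethyl group, N2 stands in the middle with a formal positive charge, and N4 carries a methyl group and a formal negative charge. In the alkyne, C7 is the end with the hydrogen and C8 is the end with the dimethylamide group. C5 joins C7 and N4 joins C8, so a ring closes. The reacting atoms C5, N2, N4, C8 and C7 form a ring of five atoms at the transition state.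

Three bonds inside that ring are also touched. C5-N2 is drawn triple in the reactant, C7-C8 is drawn triple too, and both become bonds of the product ring.

Three things are open. Where on the path does the transition state lie? How high is it? Do the two new bonds change as a pair or one after the other?

A convention is needed for what comes next: by bond order is meant the Wiberg bond order in the IAO basis. For the energies, barriers are counted from the complex of the two partners; unless something else is named they are given in electronic energy, in the gas phase, at B3LYP-D3(BJ)/def2-SVP.

Where is the top of the path? In the calculation, the transition state comes at 18% of the stretch of the path in which the bonds change.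

How high is that top? The computed path has a barrier in electronic energy above the complex of the two partners at B3LYP-D3(BJ)/def2-SVP in the gas phase that comes to 6.3 kcal/mol. A single-point energy on the same geometry yields a barrier in electronic energy above the complex of the two partners at ωB97M-V/def2-TZVP//B3LYP-D3(BJ)/def2-SVP in the gas phase that comes to 9.8 kcal/mol.

What do the two contacts look like just past the top? The things to look at are the distance from C5 to C7 and the distance from N4 to C8, each with its bond order. The optimised path shows that at 25% of the stretch of the path in which the bonds change the electronic energy at B3LYP-D3(BJ)/def2-SVP in the gas phase is 5.6 kcal/mol above the complex of the two partners, with C5-C7 at 2.13 Å (bond order 0.37), N4-C8 at 2.53 Å (0.19).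

Do the two bonds go through their change as a pair? Each bond can be located by the place where its change has reached its midpoint. For the carbon-carbon contact, C5-C7 reaches half of its change at 41% of the stretch of the path in which the bonds change. For the nitrogen-carbon contact, N4-C8 reaches half of its change at 62% of that stretch. As for the sequence, along the path N4-C8 lags behind C5-C7.

What remains is the product end, where the ring atoms are bonded all round and the same two distances and the energy can be read again. There, at 98% of the stretch of the path in which the bonds change the electronic energy at B3LYP-D3(BJ)/def2-SVP in the gas phase is 87.3 kcal/mol below the complex of the two partners, with C5-C7 at 1.45 Å (bond order 1.26), N4-C8 at 1.44 Å (1.17).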